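Here is the step as drawn: `[cH:5]1cc([C@@H]2OC(c3ccc(cc3)OC)=NN2C(C)=O)o[c:6]1[N+](=O)[O-].F[C:7](F)F>>c1(OC)ccc(cc1)C1O[C@@H](C2=C[C@H:5]([C:7](F)(F)F)[C:6](O2)[N+](=O)[O-])N(C(=O)C)N=1`. I read the groups around the reacting atoms. C5 is a ring carbon with one hydrogen. It sits next to C6. C6 carries the nitro group and is bonded to the ring oxygen. C7 carries three fluorines and is the radical carbon. The other carbon on the ring oxygen carries the second ring, and that ring bears the methoxyphenyl group.

The drawing shows an addition of a small carbon radical to a ring carbon of a five-membered aromatic ring.

Now my list of changes. One bond forms, C5-C7. No bond breaks as drawn. C5-C6 becomes a single bond. In the product C6 carries the unpaired electron. I commit to that list.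

Next I set down the reasoning of the forecaster. The forecaster reasoned that the radical is very reactive and should add to pi bonds readily. The forecaster argued that the nitro group pulls density from the ring and that the polar match at C5 should be poor. It reasoned that a free energy counted from separated species should carry a further cost because two molecules lose translational and rotational entropy on coming together. The forecaster reasoned that an exothermic step and a reactive reagent should give an early transition state with a long C5-C7 bond.

Now the saddle point. There I find C5-C7 of length 2.27 Å at the saddle. On this distance, the guess of 2.30 Å for C5-C7 ended up 0.03 Å too long.

I turn to the ring bond. The computation gives C5-C6 at 1.35 Å at the reactant end of the path, a C5-C6 distance of 1.37 Å at the transition state and a C5-C6 distance of 1.49 Å at the path's end. I also note C5-C7 of length 1.54 Å in the path's last minimum.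

Now I need the energies. I fix the terms: the scale is gas-phase free energy (Grimme's treatment of low modes, 1 atm and 298 K), from the isolated molecules. The geometries and energies stem from a neural network potential, OrbMol v2.

How high is the step? I write down a barrier that comes to 15.3 kcal/mol. The blind forecast of 14.0 kcal/mol for the barrier lay 1.3 kcal/mol too low. One initial conformer stands behind the barrier.

Where does the step end? I finish with a reaction energy that comes to -15.3 kcal/mol between the separated, relaxed molecules of the two sides. The potential stands in for ωB97M-V in def2-TZVPD. To agree with DFT on steps of this kind, the energy of the separated reactants was raised by four tenths of a kcal/mol.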